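Start with what the two drawings show. In `COC(=O)C[N+:1](=[CH2:4])[O-:7]` the nitrogen N1 carries a formal positive charge and has three neighbours: the terminal methylene C4, the negatively charged oxygen O7, and a methylene group that leads on to a methyl ester. In `O=C1OC[CH:2]=[CH:9]1` the alkene C2-C9 lies inside a five-membered lactone ring. C9 sits next to the ring carbonyl, and C2 sits next to the ring methylene that is bonded to the ring oxygen.

The product `COC(=O)C[N:1]1[CH2:4][C@@H:2]2COC(=O)[C@@H:9]2[O:7]1` tells which ends meet. C4-C2 forms and O7-C9 forms, so a new five-membered ring is fused onto the lactone. C4-N1 drops to a single bond, and C2-C9 drops to a single bond. The oxygen ends up on the carbon beside the carbonyl, and the methylene carbon on the one further out. At the saddle point the reacting atoms form a ring of five atoms, and the approach is endo.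

How high is the climb to that saddle point, and what does the ring closure give back? An energy needs its convention, stated once: what follows is electronic energy at B3LYP-D3(BJ)/def2-SVP in the gas phase wherever nothing else is named, with each barrier counted from the separated molecules. On its own geometries the calculation finds a barrier of 3.4 kcal/mol in electronic energy above the separated molecules at B3LYP-D3(BJ)/def2-SVP in the gas phase. For the whole step it has a reaction energy in electronic energy between the separate, relaxed molecules of the two sides at B3LYP-D3(BJ)/def2-SVP in the gas phase that comes to -28.1 kcal/mol.

How does the number differ when other levels are applied as single points to those same optimised structures? Take the same basis set without the dispersion term: the result is a barrier of 11.8 kcal/mol in electronic energy above the separated molecules at B3LYP/def2-SVP//B3LYP-D3(BJ)/def2-SVP in the gas phase. As for the shift, set against B3LYP-D3(BJ)/def2-SVP, B3LYP/def2-SVP//B3LYP-D3(BJ)/def2-SVP raises the barrier, counted from the separated molecules, by 8.4 kcal/mol, both in electronic energy in the gas phase. The step itself then shows a reaction energy in electronic energy between the separate, relaxed molecules of the two sides at B3LYP/def2-SVP//B3LYP-D3(BJ)/def2-SVP in the gas phase that comes to -20.6 kcal/mol.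

Next come the other two basis sets under the original functional. One of them yields a barrier of 2.9 kcal/mol in electronic energy above the separated molecules at B3LYP-D3(BJ)/6-31G(d)//B3LYP-D3(BJ)/def2-SVP in the gas phase; set against B3LYP-D3(BJ)/def2-SVP, B3LYP-D3(BJ)/6-31G(d)//B3LYP-D3(BJ)/def2-SVP moves the barrier, counted from the separated molecules, by 0.5 kcal/mol, which counts as about the same, both in electronic energy in the gas phase. The other yields a barrier of 10.6 kcal/mol in electronic energy above the separated molecules at B3LYP-D3(BJ)/def2-TZVP//B3LYP-D3(BJ)/def2-SVP in the gas phase, and set against B3LYP-D3(BJ)/def2-SVP, B3LYP-D3(BJ)/def2-TZVP//B3LYP-D3(BJ)/def2-SVP raises the barrier, counted from the separated molecules, by 7.1 kcal/mol, both in electronic energy in the gas phase. Its value for the step is a reaction energy in electronic energy between the separate, relaxed molecules of the two sides at B3LYP-D3(BJ)/def2-TZVP//B3LYP-D3(BJ)/def2-SVP in the gas phase that comes to -20.3 kcal/mol.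

Two other functionals remain. With one of them, set against B3LYP-D3(BJ)/def2-SVP, PBE0-D3(BJ)/def2-SVP//B3LYP-D3(BJ)/def2-SVP lowers the barrier, counted from the separated molecules, by 1.5 kcal/mol, both in electronic energy in the gas phase. With the remaining one, set against B3LYP-D3(BJ)/def2-SVP, ωB97M-V/def2-TZVP//B3LYP-D3(BJ)/def2-SVP raises the barrier, counted from the separated molecules, by 8.1 kcal/mol, both in electronic energy in the gas phase.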